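Look at what the forecaster had on the desk: the reaction as drawn, `CO[C@@H:1]1[C:7](=O)[CH:4]=[C:6]1OC(F)(F)F>>CO/[CH:1]=[C:6](/OC(F)(F)F)[CH:4]=[C:7]=O`, and a list of the bonds that change. Every energy, length and charge of the calculation stayed hidden from it. The step drawn here, read from left to right, is an electrocyclic ring opening of a cyclobutenone to a vinylketene.

So what can you read off the drawing yourself? The left side is a four-membered ring of C1, C7, C4 and C6. C7 is the carbonyl carbon, C1 carries a hydrogen and the methoxy group, and C6 carries the trifluoromethoxy group, with the ring double bond between C4 and C6. On the right the ring is gone: C7-C1 breaks, C7-C4 rises to a double bond, C6-C1 rises to a double bond, and C4-C6 drops to a single bond.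

What would someone with only this drawing say about the barrier? The forecaster reasoned that the barrier would hang mainly on the stretch of C7-C1 and on the conjugation already present at the transition state. The forecaster reasoned that the methoxy group on C1 would feed its lone pair into the breaking sigma bond as it rotated outward, but it mistook the direction: the drawn product has the methoxy group cis to C4, so the group rotates inward. On the forecaster's premise of outward rotation, that mixing should bring the barrier beneath that of the unsubstituted cyclobutenone. The forecaster judged the trifluoromethoxy group on C6 to be mostly an inductive acceptor, and it thought the group would raise the barrier slightly at most. A figure for the free-energy barrier was expected from setting these two effects against the parent ring opening.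

And the shape of the saddle point? The forecaster pictured C7-C1 stretched as in other electrocyclic ring openings of four-membered rings, with the new pi bonds only partly formed. It concluded that the transition state would be central and would look like neither reactant nor product.

Now you leave the drawing and turn to the calculation. For all that comes next, unless something else is named, an energy here is a free energy (low modes after Grimme, 1 M) at ωB97M-V/def2-TZVP on geometries from B3LYP-D3(BJ)/def2-SVP in the gas phase, and a barrier is counted from the reactant at its lowest located minimum. Take the two ends of the step: the calculation gives a reaction energy of -3.2 kcal/mol in free energy (low modes after Grimme, 1 M) between the separate, relaxed molecules of the two sides at ωB97M-V/def2-TZVP//B3LYP-D3(BJ)/def2-SVP in the gas phase.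

How high is the pass between them? The barrier in free energy (low modes after Grimme, 1 M) above the reactant at its lowest located minimum in the gas phase, always with the saddle point and the minima on both sides as optimised at B3LYP-D3(BJ)/def2-SVP, comes to 28.0 kcal/mol at B3LYP-D3(BJ)/def2-SVP, 28.4 kcal/mol at B3LYP-D3(BJ)/6-31G(d), 27.4 kcal/mol at B3LYP-D3(BJ)/def2-TZVP, 34.0 kcal/mol at ωB97X-D/def2-SVP and 33.1 kcal/mol at ωB97M-V/def2-TZVP. The blind forecast of 25.0 kcal/mol for the barrier in free energy (low modes after Grimme, 1 M) above the reactant at its lowest located minimum at ωB97M-V/def2-TZVP//B3LYP-D3(BJ)/def2-SVP in the gas phase was 8.1 kcal/mol too low.

What sits at the top of that pass? The optimised structure is a saddle point with a single imaginary frequency of 563i cm-1. Keep your eye on the bond that breaks, the one joining the carbonyl carbon to the carbon with the methoxy group. Here you meet C7-C1 measuring 1.59 Å at the reactant end of the path and then C7-C1 measuring 2.12 Å at the transition state. On that distance, the forecast of 2.12 Å for C7-C1 was exactly right, which counts as a hit.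

How far has each bond come by then, and what charges do the two carbons of the breaking bond carry? For both questions, the bond orders are of Wiberg's kind, in the IAO basis and the charges are IAO charges, at B3LYP-D3(BJ)/def2-SVP. The carbonyl carbon shows a charge of 0.35 e on C7 at the reactant end of the path against a charge of 0.37 e on C7 at the transition state. The other end of the bond shows a charge of 0.04 e on C1 at the reactant end of the path against a charge of -0.03 e on C1 at the transition state. At the saddle point you read C7-C1 with a bond order of 0.39, and C7-C1 has made 57% of its change in bond order. The remaining bonds show C7-C4 with a bond order of 1.33, C6-C1 with a bond order of 1.23 and C4-C6 with a bond order of 1.35. As for where the saddle point stands on the path, the blind forecast that the transition state would be central holds: the saddle point is central.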